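`C[C:6](C)([C:2]#[CH:5])[O:4][S@@:9](=O)c1cccc(Cl)c1`

Start with what hangs on each reacting atom. C6 carries two methyl groups, the oxygen O4 and the alkyne carbon C2, and it has no hydrogen. C2 is the inner carbon of the triple bond. C5 is the outer one and bears one hydrogen. O4 links C6 to S9. S9 also carries a second oxygen, drawn double, and an aromatic ring with a chlorine meta to the sulfur. Drawn out with its labels, the step is `C[C:6](C)([C:2]#[CH:5])[O:4][S@@:9](=O)c1cccc(Cl)c1>>C[C:6](C)=[C:2]=[CH:5][S:9](=O)(c1cccc(Cl)c1)=[O:4]`.

As drawn, from left to right, this step is a [2,3] rearrangement of a propargyl sulfinate to an allenyl sulfone.

Compare the two sides. The new bond is C5-S9, which puts the sulfur on the end carbon of the alkyne. The bond that is lost is C6-O4, so C6 parts from its oxygen. O4 stays on S9. O4-S9 is single on the left and double on the right, and so is C2-C6. C5-C2 is triple on the left and double on the right. The three carbons C6, C2 and C5 end up as an allene, with the two methyl groups at one end and the sulfone and a hydrogen at the other. C6, C2, C5, S9 and O4 are the reacting atoms, and at the transition state they form a ring of five atoms.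

Two conventions apply from here on. What follows is electronic energy at B3LYP-D3(BJ)/def2-SVP in the gas phase, with each barrier counted from the minimum at the reactant end of the path, wherever nothing else is named. By bond order is meant the Wiberg bond order in the IAO basis.

Look at C6-O4 and C5-S9. 26% of the way along the stretch of the path in which the bonds change, the electronic energy at B3LYP-D3(BJ)/def2-SVP in the gas phase lies 27.9 kcal/mol above the minimum at the reactant end of the path; C5-S9 measures 2.48 Å (bond order 0.16), C6-O4 measures 1.78 Å (0.60).

Where does the transition state lie? 39% of the stretch of the path in which the bonds change lies before the transition state. How high is it? The calculation gives a barrier of 29.8 kcal/mol above the minimum at the reactant end of the path, in electronic energy at B3LYP-D3(BJ)/def2-SVP in the gas phase. Alongside it stands a barrier of 30.3 kcal/mol above the minimum at the reactant end of the path, in electronic energy at ωB97M-V/def2-TZVP//B3LYP-D3(BJ)/def2-SVP in the gas phase.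

Is that transition state early, central or late? At the transition state the two forming and breaking bonds stand, on average, at 45% of their change in bond order; under 40% counts as early and over 60% as late, so it is central; the per cent of the stretch measures something else, the place on the way. Which of C6-O4 and C5-S9 has come further at that point? At the transition state, C6-O4 is further along than C5-S9.

Do C6-O4 and C5-S9 change together or one after the other? Along the path C6-O4 changes before C5-S9. C6-O4 has made half of its change by 36% of the stretch of the path in which the bonds change, and C5-S9 has made half of its change by 52% of that stretch. Along the path the bonds change in one stage.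

Look again at C5 and S9, and at C6 and O4. 75% of the way along the stretch of the path in which the bonds change, the electronic energy at B3LYP-D3(BJ)/def2-SVP in the gas phase lies 20.4 kcal/mol above the minimum at the reactant end of the path; C5-S9 measures 2.05 Å (bond order 0.57), C6-O4 measures 2.27 Å (0.11). From the point at 75% of that stretch the energy has 22.3 kcal/mol yet to fall to the minimum at the product end of the path. For the whole step there is a reaction energy of -1.9 kcal/mol between the minima at the two ends of the path, in electronic energy at B3LYP-D3(BJ)/def2-SVP in the gas phase. The def2-SVP basis is too small for the bonds of oxidised sulfur. On the same geometries the more reliable ωB97M-V/def2-TZVP gives this step a reaction energy of -13.4 kcal/mol.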